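`C/[N:5]=[C:3](\C)[O:4][c:2]1ccccc1>>C[N:5]([C:3](C)=[O:4])[c:2]1ccccc1`

`COc1cc[c:2]([O:4]/[C:3](C)=[N:5]/C)cc1>>COc1cc[c:2]([N:5](C)[C:3](C)=[O:4])cc1`

Read from left to right, both reactions drawn here are of one class: each is a Chapman rearrangement.

In the hydrogen member and the methoxy member alike, an aromatic ring is joined through its carbon C2 to O4, and O4 is joined to C3. C3 carries a methyl group and a double bond to N5, and N5 bears a second methyl group. Each reactant is an aryl imidate, with the chain C2, O4, C3, N5 as its reacting atoms. A new C2-N5 bond forms, and the C2-O4 bond breaks. C3-N5 drops to a single bond, and O4-C3 rises to a double bond. The aryl ring passes from oxygen to nitrogen in this change. The two members differ at one site: the ring carbon para to C2 bears a hydrogen atom in the hydrogen member and a methoxy group in the methoxy member. That carbon lies three ring bonds from C2, so the changed group stands neither on a reacting atom nor on an atom next to one. Each product is a tertiary amide, in which C3 bears O4 as its carbonyl oxygen and keeps its methyl group, while N5 bears C3, its methyl group and the aryl ring. The hydrogen member gives the phenyl amide, and the methoxy member gives the amide with the methoxy group para to C2.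

The barriers are told in electronic energy, in the gas phase; for either member a barrier is the height above the reactant at its lowest located minimum; which barrier is the lower is said only for gaps over 1.0 kcal/mol; the geometries come from B3LYP-D3(BJ)/def2-SVP for both levels.

The barriers at M06-2X/def2-TZVP are 44.1 kcal/mol for the hydrogen member and 47.3 kcal/mol for the methoxy member; the gap is 3.2 kcal/mol, and the lower barrier is the hydrogen member's.

The hydrogen member comes to a barrier of 41.1 kcal/mol at ωB97M-V/def2-TZVP, the methoxy member to one of 44.2 kcal/mol: the two lie 3.1 kcal/mol apart, and the hydrogen member has the lower barrier.

Set against M06-2X/def2-TZVP, ωB97M-V/def2-TZVP moves the hydrogen member's barrier by -3.0 kcal/mol and the methoxy member's by -3.1 kcal/mol; with its sign, as the methoxy member's barrier less the hydrogen member's, the gap reads +3.2 kcal/mol and then +3.1 kcal/mol: a move of 0.1 kcal/mol.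

Across 178 counted pairs of 132 reactions in this class, the median size of a barrier's move is 3.0 kcal/mol, that of a gap's move 0.3 kcal/mol; 0.5 kcal/mol or less holds for eight of ten gaps; counted over the 97 pairs whose gap is called at M06-2X/def2-TZVP: the same order at ωB97M-V/def2-TZVP in 88, the other order in none, too close to call in 9; this pair is among those counted.

When a further pair of the class is taken up, the gap at ωB97M-V/def2-TZVP is estimated as the gap at M06-2X/def2-TZVP, plus or minus 0.5 kcal/mol in eight cases of ten; a barrier by itself moves by 3.0 kcal/mol in the median, at least twice as far as a gap (0.3 kcal/mol); the 0.5 kcal/mol comes from the spread of the gaps' moves and holds nothing of the error of either level.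

The gap of this pair moves by 0.1 kcal/mol, which lies within the 0.5 kcal/mol of eight in ten; the pair's order holds: the hydrogen member has the lower barrier at M06-2X/def2-TZVP and at ωB97M-V/def2-TZVP.

How often such an estimate holds was counted on some computed cases of the class; for further cases it may hold less often.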